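The bonds to be made and broken are read from the labelled reaction `Fc1ccc([N:6]=[N+:8]=[N-:7])cc1.C[C:4]#[C:1]C(F)(F)F>>C[c:4]1[n:6](-c2ccc(F)cc2)[n:8][n:7][c:1]1C(F)(F)F`. The step drawn here, read from left to right, is a 1,3-dipolar cycloaddition of an azide to an alkyne. Two bonds have to form, N6-C4 and N7-C1, and none breaks. The azide `[N-:7]=[N+:8]=[N:6]c1ccc(F)cc1` is a chain of three nitrogen atoms: N6 carries the aryl ring, N8 is the middle atom with a formal positive charge, and N7 is the chain end with a formal negative charge. The aryl ring is a benzene ring with a fluorine atom para to N6. The alkyne `C[C:4]#[C:1]C(F)(F)F` has its triple bond between C4 and C1, with a methyl group on C4 and a trifluoromethyl group on C1. The new bond N6-C4 joins the nitrogen that bears the aryl ring to the carbon that bears the methyl group. The new bond N7-C1 joins the chain end to the carbon that bears the trifluoromethyl group. The product `C[c:4]1[c:1](C(F)(F)F)[n:7][n:8][n:6]1-c1ccc(F)cc1` is a triazole, a five-membered ring made up of N6, N8, N7, C1 and C4, and its ring atoms carry no formal charge. The triple bond C4-C1 of the alkyne is a ring bond of this product, with the aryl ring, the methyl group and the trifluoromethyl group as the three substituents on the ring. All barriers rest on electronic energies from B3LYP-D3(BJ)/def2-SVP; no structure was relaxed in a solvent model: each such model acts on the gas-phase geometries as they are; every barrier is taken from the separated molecules. This step's barrier stands at 13.3 kcal/mol in the gas phase and at 13.8 kcal/mol in a conductor-like polarizable continuum model of toluene: a change of +0.5 kcal/mol. In the class as counted, 486 steps, the same change of medium shifts the barrier by +1.1 kcal/mol in the median, and by +0.6 kcal/mol to +1.7 kcal/mol in eight of ten; this step, itself counted, lies below that span. If a further step of this class is in question, add 1.1 kcal/mol to its barrier in the gas phase to estimate the one in the conductor-like model of toluene, plus or minus 0.6 kcal/mol, the span's greatest distance from the median; the margin speaks of the shift alone and leaves open whether the continuum model is right; at 0.6 kcal/mol the margin is over half of the median's 1.1 kcal/mol: the rule says which way the barrier shifts rather than how far. Worked through for this step, 13.3 kcal/mol plus 1.1 kcal/mol equals 14.4 kcal/mol; in the conductor-like model of toluene the calculation finds 13.8 kcal/mol, so that 0.6 kcal/mol lies between the two, inside the margin; without the 1.1 kcal/mol of the rule the gap is 0.5 kcal/mol, the smaller of the two: here the 1.1 kcal/mol takes the estimate further off; a step past the span's end nearer the median may still be inside the margin, which goes by the longer side.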